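`C=C(C)[C:7]1=[CH:3][C:2](C)(C)[C:9]1=O`

Two methyl groups sit on C2, an isopropenyl group sits on C7, one hydrogen sits on C3, and C9 carries the carbonyl oxygen. The step, as drawn, is `C=C(C)[C:7]1=[CH:3][C:2](C)(C)[C:9]1=O>>C=C(C)[C:7](=[C:9]=O)[CH:3]=[C:2](C)C`. A carbon-carbon bond breaks, two carbon-carbon single bonds become double bonds and a carbon-carbon double bond becomes a single bond: this step and the other members of its class, steps that start from one molecule, taken from a public data set and computed anew, share this pattern of bonds. In the steps of one class the same bonds change and the same ones share an atom; the members have at most 10 non-hydrogen atoms.

The starting molecule is a cyclobutenone, its four-membered ring made of C2, C3, C7 and C9 in that sequence, closed by the bond from C9 to C2. The ring double bond lies between C7 and C3. C9 stands between C2 and C7, so the carbonyl group has the carbon with the two methyl groups on one side and the carbon with the isopropenyl group on the other. C2 has no hydrogen, and its four bonds go to C3, C9 and the two methyl carbons. The double bond of the isopropenyl group is joined through a single bond to C7, which puts it next to the ring double bond. The ring bond that breaks is C2-C9. C2-C3 rises to a double bond. C7-C3 drops to a single bond. C9-C7 rises to a double bond. The product is an open-chain ketene: C9 bears the oxygen and C7, each by a double bond. C7 also bears the isopropenyl group and C3, C3 bears its one hydrogen, and C2 bears its two methyl groups at the end of the new double bond C2-C3.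

In this class one molecule passes through the saddle point; its barriers here are measured from the minimum at the reactant end of the path, at B3LYP-D3(BJ)/def2-SVP, gas phase, on that level's own geometries and harmonic frequencies. Zero-point energy is what a molecule's vibrations keep at absolute zero; a barrier takes in its change from starting point to saddle point. The electronic barrier of this step, 26.3 kcal/mol, becomes 24.6 kcal/mol with zero-point energy: the correction amounts to -1.7 kcal/mol. 35 of this class's steps give a median correction of -1.6 kcal/mol; their middle four fifths span -2.1 kcal/mol to -1.2 kcal/mol; the step told here lies inside that range. To estimate a further step of this class, take 1.6 kcal/mol off its electronic barrier and expect to be within 0.5 kcal/mol, as for at least four in five counted steps. On this step the rule predicts 24.7 kcal/mol, the calculation finds 24.6 kcal/mol, 0.1 kcal/mol away, inside the margin.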